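The tert-butyl member: `CC(C)(C)[N+:8]([B-:3](Cl)(Cl)[CH2:6][CH:5]=[CH2:4])=[CH2:1]>>CC(C)(C)[N:8]([B:3](Cl)Cl)[CH2:1][CH2:4][CH:5]=[CH2:6]`. The cyclobutyl member: `Cl[B-:3](Cl)([CH2:6][CH:5]=[CH2:4])[N+:8](C1CCC1)=[CH2:1]>>Cl[B:3](Cl)[N:8](C1CCC1)[CH2:1][CH2:4][CH:5]=[CH2:6]`.

The pair shown is made of two reactions of a single class: each time, from left to right as drawn, a transfer of the allyl group from boron to the imine carbon within the adduct of an allylborane with an imine, over a ring of six, giving an aminoborane.

Same in both: the reacting core and its labels. Left-hand side, the adduct: B3 holds two chlorines, the allyl carbon C6 and N8, and has the formal minus charge; N8 has the formal plus charge and is double-bonded to the methylene carbon C1. The allyl chain runs from C6 through C5 to the terminal methylene C4, with the double bond between C5 and C4. Right-hand side, the aminoborane: no formal charges remain, B3 holds the two chlorines and N8, and N8 holds B3, C1 and its group. New on this side is C4-C1, which links the old imine carbon to the other end of the allyl chain. Gone is C6-B3. C4-C5 drops to a single bond, C5-C6 rises to a double bond, and N8-C1 drops to a single bond, leaving C6 as the terminal methylene of a chain of four carbons on N8. The one changed group is the one on N8: a tert-butyl group in the tert-butyl member; in the cyclobutyl member, a four-membered carbon ring bonded through one ring carbon. On both sides it sits directly on N8, an atom whose bonds change.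

A reaction energy is, for both members, the difference between the reactant and the product, each at its lowest located minimum, left-hand side subtracted from right-hand side; which member has the lower, that is the more negative, reaction energy is said only for differences above 1.0 kcal/mol; neither the level nor the medium changes: each number is a reaction energy at B3LYP-D3(BJ)/def2-SVP in the gas phase; structures are not part of the comparison: reactants and products are those of B3LYP-D3(BJ)/def2-SVP, and so are the harmonic frequencies; free energy is meant at 298.15 K, with each molecule as an ideal gas at 1 atm. The tert-butyl member has a reaction energy of -19.5 kcal/mol in electronic energy, the cyclobutyl member one of -22.0 kcal/mol: a difference of 2.5 kcal/mol, and the cyclobutyl member lies lower. The reaction energies in free energy are -18.2 kcal/mol (the tert-butyl member) and -20.0 kcal/mol (the cyclobutyl member); the two differ by 1.8 kcal/mol, with the cyclobutyl member the lower. The cyclobutyl member's reaction energy less the tert-butyl member's equals the energy of an exchange on paper, in which the cyclobutyl member's reaction runs forwards and the tert-butyl member's backwards. The tert-butyl member's reaction energy shifts by +1.3 kcal/mol between electronic energy and free energy; the cyclobutyl member's shifts by +2.0 kcal/mol; the difference reads -2.5 kcal/mol in electronic energy and -1.8 kcal/mol in free energy and so changes by 0.7 kcal/mol. Within the class (182 counted pairs from 134 reactions), this change of the kind of energy shifts a reaction energy by 1.7 kcal/mol and the difference within a pair by 0.5 kcal/mol, median sizes; in eight pairs out of ten the difference changes by at most 0.9 kcal/mol; 102 pairs can be ranked in electronic energy, and in free energy the ranking is unchanged in 87, reversed in none and lost, as too close, in 15; the pairs counted for the class include this pair. Looking ahead to the next pair of this class, carry the difference in electronic energy over unchanged; eight times out of ten the difference in free energy lies within 0.9 kcal/mol of that; in 87 of the 102 ranked pairs the lower member stays the same; for a single reaction energy the median shift is 1.7 kcal/mol: at least twice a difference's 0.5 kcal/mol; the counts compare one setting with the other and give no verdict on the harmonic treatment. For this pair the rule is off by 0.7 kcal/mol, a miss within the 0.9 kcal/mol that covers eight pairs in ten; the cyclobutyl member stays the lower member, in electronic energy and in free energy.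

How often such an estimate holds was counted on some computed cases of the class; for further cases it may hold less often.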